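At the reactant end of the path stand two intact molecules: `[H]/N=[C:9](\C)[CH:3](C)[C:6]#[CH:7]` and the hydrogen molecule `[H][H]`. In the imine partner the imine carbon C9 bears a methyl group and is joined by a single bond to C3. C3 carries a methyl group of its own and the alkyne unit, in which C6 is triply bonded to the terminal carbon C7. The products are the imine `[H]/N=[CH:9]\C` and the allene `C[CH:3]=[C:6]=[CH2:7]`. Reading the two sides against each other gives the list of changes. Ha-Hb breaks, and its two atoms go to different carbons: C9-Ha forms at the imine carbon and C7-Hb forms at the alkyne terminus. C9-C3 breaks, which separates the two fragments. Within the carbon chain, C7-C6 drops to a double bond and C3-C6 rises to a double bond, so the propargylic unit becomes a cumulated diene. The reacting atoms C9, Ha, Hb, C7, C6 and C3 close a ring of six atoms at the transition state. Three questions are open. Where on the path does the transition state lie? How high is it? Do the two new bonds to hydrogen and the cleavage of the carbon skeleton proceed as one event or in sequence?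

Two conventions are needed for the walk along the path: by bond order is meant the Wiberg bond order in the IAO basis, and what follows is electronic energy at B3LYP-D3(BJ)/def2-SVP in the gas phase wherever nothing else is named, with each barrier counted from the complex of the two partners. As for the position of the saddle point, the transition state lies at 40% of the stretch of the path in which the bonds change. The climb to it is a barrier in electronic energy above the complex of the two partners at B3LYP-D3(BJ)/def2-SVP in the gas phase that comes to 56.3 kcal/mol. A single-point energy on the same geometry yields a barrier in electronic energy above the complex of the two partners at ωB97M-V/def2-TZVP//B3LYP-D3(BJ)/def2-SVP in the gas phase that comes to 66.0 kcal/mol.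

Just beyond the saddle point the thing to inspect is the hydrogen molecule and the two carbons that receive its atoms, with the carbon skeleton as a reference: 49% into the stretch of the path in which the bonds change, the electronic energy at B3LYP-D3(BJ)/def2-SVP in the gas phase stands at 50.1 kcal/mol above the complex of the two partners; C9-Ha is 1.22 Å long (bond order 0.73), C7-Hb is 1.23 Å long (0.69), Ha-Hb is 1.26 Å long (0.14), C9-C3 is 1.76 Å long (0.61). The two hydrogen transfers can be set side by side, and along the path C9-Ha and C7-Hb change together. For the skeleton bond relative to one of these transfers, along the path C9-Ha changes before C9-C3.

What remains to look at is the link between the imine carbon and the nascent allene, close to the product end of the path. There, 98% into the stretch of the path in which the bonds change, the electronic energy at B3LYP-D3(BJ)/def2-SVP in the gas phase stands at 12.8 kcal/mol above the complex of the two partners; C9-Ha is 1.10 Å long (bond order 0.91), C7-Hb is 1.11 Å long (0.90), Ha-Hb is 1.75 Å long (0.01), C9-C3 is 2.16 Å long (0.16).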